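`Cc1c([C:3](CC(C)C)=[O:4])[n+]([O-])c2ccccc2[n+]1[O-].[RuH2:1]<-1<-2(<-[P](C)(CC[NH:6]2CC[P]1(C)C)C)<-[C-]#[O+]`

The organic partner is a ketone: its carbonyl carbon C3 is bound to O4, to an isobutyl group and to a carbon of a quinoxaline ring. That ring, a benzene ring fused to a pyrazine ring, bears a methyl group on the carbon next to the ketone and an oxide on each ring nitrogen. The partner meets a ruthenium hydride complex, and the step reads: `Cc1c([C:3](CC(C)C)=[O:4])[n+]([O-])c2ccccc2[n+]1[O-].[RuH2:1]<-1<-2(<-[P](C)(CC[NH:6]2CC[P]1(C)C)C)<-[C-]#[O+]>>Cc1c([C@H:3](CC(C)C)[O-:4])[n+]([O-])c2ccccc2[n+]1[O-].[RuH+:1]<-1<-2(<-[C-]#[O+])<-[P](C)(CC[NH:6]1CC[P]2(C)C)C`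

What happens here is the shift of a hydride from a pincer complex of ruthenium to a carbonyl group, as far as the ion pair. As the drawing has it, C3-H1 forms while Ru1-H1 breaks. Both energies and geometries are those of OrbMol v2, a neural network potential. The ligands on Ru1 at the start include carbon monoxide and an amine pincer with two dimethylphosphino arms. Ru1 also carries H1 and a further hydride, and N6, the amine nitrogen of the pincer, is bound to Ru1 and carries H6. The drawn product is an alkoxide at O4, with C3 now a stereocentre, and the metal fragment is a cation. H6 stays on N6 in both drawn forms, and N6 stays on Ru1.

How far has H1 travelled at the transition state, and what is H6 doing there? Where do H1 and O4 end up, and what does the passage cost?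

At the start the two drawn molecules make up a single complex. Bond lengths at the start and the end are left out, as too few were checked. C3-H1 stands at 1.70 Å at the saddle point, and Ru1-H1 is 1.74 Å in the transition structure. The angle Ru1-H1-C3 is 148° in the transition structure, and at the saddle point O4-C3 measures 1.24 Å. O4···H6 is 1.86 Å at the saddle point, and N6-H6 is 1.03 Å at the saddle. At the transition state the angle N6-H6-O4 comes to 161°, and at the transition state Ru1-N6 measures 2.18 Å. The step ends at an ion pair, in which O4 is held by H6 on N6. It is not drawn, but at the end H1 is still held by Ru1 as well.

OrbMol v2 approximates ωB97M-V/def2-TZVPD, and a small network taught at this level on similar steps corrected the electronic energies. The electronic energies hold no zero-point energy, and a hydrogen moves in this step. The zero is the starting form, in gas-phase electronic energy. The step crosses a barrier that comes to 8.0 kcal/mol. The start is one located arrangement of the partners, in one conformer, which need not be the lowest. The second minimum sits 3.1 kcal/mol below the first, and it faces a return barrier of 11.1 kcal/mol. This is one step of the cycle, from a complex treated as already formed.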